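`COC(=O)[C:5]#[N+:9][S-:4].c1cc([C:8]2=[CH:2]CCC2)co1`

Two bonds have to be made here, C5-C8 and S4-C2, and the reaction as drawn is `COC(=O)[C:5]#[N+:9][S-:4].c1cc([C:8]2=[CH:2]CCC2)co1>>COC(=O)[C:5]1=[N:9][S:4][C@@H:2]2CCC[C@:8]12c1ccoc1`. Nothing is drawn as breaking outright. C8-C2 drops to a single bond, and C5-N9, drawn triple on the left, is drawn double on the right. The step drawn here, read from left to right, is a 1,3-dipolar cycloaddition of a nitrile sulfide to an alkene. Reading the product as a chemist planning a synthesis, I see a new five-membered ring made of C5, N9, S4, C2 and C8. It is fused to the old carbocycle along C8-C2. The ester group stays on C5, the furan ring stays on C8, and C8 now carries four carbons.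

The saddle point and the minima on both sides were optimised at B3LYP-D3(BJ)/def2-SVP, and every other level here is a single point on those structures. How high is the barrier to this ring closure, and how far does that number differ from level to level? Unless something else is named, an energy here is an electronic energy at B3LYP-D3(BJ)/def2-SVP in the gas phase, and a barrier is counted from the separated molecules. The geometry's own level has a barrier in electronic energy above the separated molecules at B3LYP-D3(BJ)/def2-SVP in the gas phase that comes to 2.9 kcal/mol.

Now for the other levels, one functional after another. Changing the basis set alone brings a barrier in electronic energy above the separated molecules at B3LYP-D3(BJ)/def2-TZVP//B3LYP-D3(BJ)/def2-SVP in the gas phase that comes to 7.0 kcal/mol. With that same basis set and a change of functional, the calculation has a barrier in electronic energy above the separated molecules at PBE0-D3(BJ)/def2-TZVP//B3LYP-D3(BJ)/def2-SVP in the gas phase that comes to 6.0 kcal/mol. Three levels remain, and they share one functional across three basis sets. The first of them comes out with a barrier in electronic energy above the separated molecules at M06-2X/6-31G(d)//B3LYP-D3(BJ)/def2-SVP in the gas phase that comes to 6.5 kcal/mol. The second stands at a barrier in electronic energy above the separated molecules at M06-2X/6-311+G(d,p)//B3LYP-D3(BJ)/def2-SVP in the gas phase that comes to 6.5 kcal/mol. The third has a barrier in electronic energy above the separated molecules at M06-2X/def2-TZVP//B3LYP-D3(BJ)/def2-SVP in the gas phase that comes to 9.5 kcal/mol.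

What about the energy between the two ends of the step, with starting materials and product taken as separate molecules? The geometry's own level has a reaction energy in electronic energy between the separate, relaxed molecules of the two sides at B3LYP-D3(BJ)/def2-SVP in the gas phase that comes to -46.8 kcal/mol. Taking the levels in the same order, the next entry is a reaction energy in electronic energy between the separate, relaxed molecules of the two sides at B3LYP-D3(BJ)/def2-TZVP//B3LYP-D3(BJ)/def2-SVP in the gas phase that comes to -42.7 kcal/mol. Then comes a reaction energy in electronic energy between the separate, relaxed molecules of the two sides at PBE0-D3(BJ)/def2-TZVP//B3LYP-D3(BJ)/def2-SVP in the gas phase that comes to -53.0 kcal/mol. The three levels that share a functional open with a reaction energy in electronic energy between the separate, relaxed molecules of the two sides at M06-2X/6-31G(d)//B3LYP-D3(BJ)/def2-SVP in the gas phase that comes to -54.2 kcal/mol. Next stands a reaction energy in electronic energy between the separate, relaxed molecules of the two sides at M06-2X/6-311+G(d,p)//B3LYP-D3(BJ)/def2-SVP in the gas phase that comes to -52.9 kcal/mol. The third of them has a reaction energy in electronic energy between the separate, relaxed molecules of the two sides at M06-2X/def2-TZVP//B3LYP-D3(BJ)/def2-SVP in the gas phase that comes to -49.8 kcal/mol.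

Back to the barrier, which is what a chemist planning this ring closure looks at. How far does each level stand from the one that supplied the structures? For the change of basis set, in electronic energy in the gas phase, the change from B3LYP-D3(BJ)/def2-SVP to B3LYP-D3(BJ)/def2-TZVP//B3LYP-D3(BJ)/def2-SVP raises the barrier, counted from the separated molecules, by 4.1 kcal/mol. For the change of functional at that basis set, in electronic energy in the gas phase, the change from B3LYP-D3(BJ)/def2-SVP to PBE0-D3(BJ)/def2-TZVP//B3LYP-D3(BJ)/def2-SVP raises the barrier, counted from the separated molecules, by 3.1 kcal/mol. That leaves the three levels that share a functional. Taking the first of them, in electronic energy in the gas phase, the change from B3LYP-D3(BJ)/def2-SVP to M06-2X/6-31G(d)//B3LYP-D3(BJ)/def2-SVP raises the barrier, counted from the separated molecules, by 3.6 kcal/mol. With the second, in electronic energy in the gas phase, the change from B3LYP-D3(BJ)/def2-SVP to M06-2X/6-311+G(d,p)//B3LYP-D3(BJ)/def2-SVP raises the barrier, counted from the separated molecules, by 3.7 kcal/mol. And with the third, in electronic energy in the gas phase, the change from B3LYP-D3(BJ)/def2-SVP to M06-2X/def2-TZVP//B3LYP-D3(BJ)/def2-SVP raises the barrier, counted from the separated molecules, by 6.6 kcal/mol.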